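`[CH3:6][OH:7].N#Cc1cccc([C:5](C(F)(F)F)=[O:3])c1`

Four bonds to track, two to make (H6-C5, H7-O3) and two to break (H6-C6, O7-H7), in `[CH3:6][OH:7].N#Cc1cccc([C:5](C(F)(F)F)=[O:3])c1>>[CH2:6]=[O:7].N#Cc1cccc([C@@H:5](C(F)(F)F)[OH:3])c1`. The step drawn here, read from left to right, is an uncatalysed transfer of two hydrogens from an alcohol to a carbonyl group.

On the left, the alcohol is methanol, `[CH3:6][OH:7]`. Its carbon, C6, carries three hydrogens, of which H6 is the one that moves, and is bonded to the oxygen O7, which carries H7. The other two hydrogens on C6 stay on C6 as drawn. The carbonyl partner is the ketone `N#Cc1cccc([C:5](=[O:3])C(F)(F)F)c1`. Its carbonyl carbon, C5, is double-bonded to O3 and carries two other substituents: a trifluoromethyl group and a six-membered benzene ring. That ring has a cyano group in the meta position, with one ring carbon between the carbon bearing the cyano group and the carbon bearing C5. O3 has no hydrogen in the ketone. No formal charge is drawn on any of the species, and no bond in the trifluoromethyl group, the ring or the cyano group changes.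

H6 moves from carbon to carbon, from C6 to C5, and H7 moves from oxygen to oxygen, from O7 to O3. With H6-C6 and O7-H7 broken, C6-O7 rises to a double bond, and C5-O3 drops to a single bond. One product is formaldehyde, `[CH2:6]=[O:7]`, where C6 keeps two hydrogens. The other is the secondary alcohol `N#Cc1cccc([C@H:5]([OH:3])C(F)(F)F)c1`: C5 now bears the former H6 and is a stereocentre drawn with one configuration, and O3 is a hydroxyl oxygen bearing the former H7.

Both barriers are electronic energies in the gas phase, counted from the separated molecules, on geometries from B3LYP-D3(BJ)/def2-SVP. From M06-2X/def2-TZVP to ωB97M-V/def2-TZVP this step's barrier goes from 28.5 kcal/mol to 29.6 kcal/mol: by +1.1 kcal/mol. That move has a median of +1.3 kcal/mol in its class (92 steps computed alike) and runs from +0.9 kcal/mol to +1.6 kcal/mol in eight of ten: this step lies inside that span. For a next step of this class computed alike: add the class's median to the barrier at M06-2X/def2-TZVP and allow for 0.4 kcal/mol: in eight of ten or more of these steps the sum lay that near the barrier at ωB97M-V/def2-TZVP. On this step itself 28.5 kcal/mol with the median added gives 29.8 kcal/mol, 0.2 kcal/mol from the 29.6 kcal/mol at ωB97M-V/def2-TZVP: within that allowance; taken as it is, the barrier at M06-2X/def2-TZVP misses that at ωB97M-V/def2-TZVP by 1.1 kcal/mol; this step is one of the 92 steps counted.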